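Which bonds have to be made and broken in `CC(=O)[CH:1]=[N+:3]=[N-:5].COC[C:4](C)=[S:7]>>COC[C@@:4]1(C)[N:5]=[N:3][C@H:1](C(C)=O)[S:7]1`? Read the labels on both sides: C1-S7 and N5-C4 are the two new bonds, and you find neither of them on the left.

As drawn, from left to right, this step is a 1,3-dipolar cycloaddition of a diazo compound to a thiocarbonyl group.

What do you have on the left? The molecule `CC(=O)[CH:1]=[N+:3]=[N-:5]` is a chain of three atoms, C1, N3 and N5, joined by double bonds. N3 carries the formal positive charge and the terminal N5 the formal negative one, while C1 bears one hydrogen and an acetyl group. Its partner `COC[C:4](C)=[S:7]` has a double bond between C4 and the sulfur atom S7, and C4 bears a methyl group and a methoxymethyl group.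

And on the right? You have one molecule, `COC[C@@:4]1(C)[N:5]=[N:3][C@H:1](C(C)=O)[S:7]1`, with a five-membered ring that runs from C1 through N3, N5, C4 and S7 back to C1. It carries no formal charges. What is gone from the left side? C1-N3 drops to a single bond, and S7-C4 drops to a single bond. Look at the two ring carbons as well: C1 and C4 are both stereocentres in the product, each drawn with a defined configuration.

The geometries come from B3LYP-D3(BJ)/def2-SVP and stay the same at both levels; the comparison is of electronic energies in the gas phase; by reaction energy is meant the difference between the separate, relaxed molecules of the two sides.

At M06-2X/def2-TZVP this step's reaction energy is -23.6 kcal/mol; at ωB97M-V/def2-TZVP it is -26.9 kcal/mol: a shift of -3.3 kcal/mol.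

In this class, with 71 steps counted, the same change of level shifts the reaction energy by -3.3 kcal/mol in the median, by -4.0 kcal/mol to -2.6 kcal/mol in eight of ten; this step, one of those counted, lies inside that span.

For a further step of this class, the class's rule gives its reaction energy at ωB97M-V/def2-TZVP as the one at M06-2X/def2-TZVP less 3.3 kcal/mol, give or take 0.7 kcal/mol, as far as that span reaches from the median; the margin is on the shift between the two levels alone, not on how accurate either level is.

Worked on this step, -23.6 kcal/mol less 3.3 kcal/mol makes -26.9 kcal/mol: the value at ωB97M-V/def2-TZVP, to the tenth.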